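`C[C@H:8](Br)[C:2](=[O:6])[CH:7]=[N+:3]=[N-:5]>>C[C@H:8](Br)[CH:7]=[C:2]=[O:6].[N:3]#[N:5]`

`CCO[C@@H:8](C)[C:2](=O)[CH:7]=[N+:3]=[N-:5]>>CCO[C@@H:8](C)[CH:7]=[C:2]=O.[N:3]#[N:5]`

The two reactions shown share their class: either one, taken from left to right as drawn, is a Wolff rearrangement.

Both reactions change the same bonds between the same labelled atoms. On the left-hand side of each stands one molecule, a diazo ketone: the carbonyl carbon C2 is bonded to both C8 and C7, and C7 carries the diazo unit of N3 and N5. On the right-hand side of each stand two molecules, a ketene and molecular nitrogen. The right-hand side has a new bond, C8-C7, which the left-hand side lacks. The bonds C8-C2 and C7-N3 are gone. C2-C7, a single bond on the left-hand side, rises to a double bond in the ketene. N3-N5, drawn double on the left-hand side, rises to a triple bond in the nitrogen molecule. The one group that differs stands on C8: a bromine atom in the bromo member, and in the ethoxy member an ethoxy group, bonded through its oxygen. On both sides the group sits directly on C8, an atom whose bonds change. C8 links it to C2 on the left-hand side and to C7 on the right-hand side.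

Structures are not part of the comparison: reactants and products are the gas-phase ones in both media; what is compared throughout is the electronic reaction energy at B3LYP-D3(BJ)/def2-SVP; lower means further towards the negative; at 1.0 kcal/mol or less apart, two reaction energies are too close to call; one definition serves both members: right-hand side less left-hand side, taken between the separate, relaxed molecules of the two sides.

In the gas phase the bromo member shows a reaction energy of -23.4 kcal/mol, the ethoxy member one of -21.8 kcal/mol: a difference of 1.6 kcal/mol, and the bromo member lies lower.

For the reaction energy in a conductor-like polarizable continuum model of acetonitrile the calculation returns -22.0 kcal/mol for the bromo member and -19.6 kcal/mol for the ethoxy member; the difference comes to 2.4 kcal/mol, and the lower value belongs to the bromo member.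

Run the ethoxy member's reaction forwards and the bromo member's backwards, on paper: the energy of that exchange is the ethoxy member's reaction energy less the bromo member's.

The bromo member's reaction energy shifts by +1.4 kcal/mol between the gas phase and the conductor-like model of acetonitrile; the ethoxy member's shifts by +2.2 kcal/mol; the difference between the two changes by 0.8 kcal/mol, from +1.6 kcal/mol to +2.4 kcal/mol.

For this class the count runs over 135 pairs, which draw on 108 reactions: the median sizes are 2.5 kcal/mol for the shift of a reaction energy and 0.6 kcal/mol for the change of a difference; in eight pairs out of ten the change stays at 1.0 kcal/mol or less; 63 pairs can be ranked in the gas phase, and in the conductor-like model of acetonitrile the ranking is unchanged in 50, reversed in none and lost, as too close, in 13; this pair was itself counted for the class.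

Looking ahead to the next pair of this class, the difference in the conductor-like model of acetonitrile can be put equal to the one in the gas phase, a rule that is off by 1.0 kcal/mol or less eight times out of ten; the ranking is kept in 50 of 63 ranked pairs; for a single reaction energy the median shift is 2.5 kcal/mol: at least twice a difference's 0.6 kcal/mol; agreement between the two settings is counted; the accuracy of the continuum model is a separate matter.

In this pair the difference changes by 0.8 kcal/mol, within the rule's 1.0 kcal/mol; the ranking is the same both times: the bromo member lies lower in the gas phase and in the conductor-like model of acetonitrile.

How often such an estimate holds was counted on some computed cases of the class; for further cases it may hold less often.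

The gas-phase reaction energies are better taken from ωB97M-V/def2-TZVP, which on the same geometries gives -34.3 kcal/mol for the bromo member and -33.6 kcal/mol for the ethoxy member.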